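The groups at the reacting atoms can be read from `CS[C:1](=[S:5])[O:9][C@H:8](CCC=O)[CH3:3]>>CS[C:1]([SH:5])=[O:9].O=CCC[CH:8]=[CH2:3]`. In the reactant, `CS[C:1](=[S:5])[O:9][C@@H:8]([CH3:3])CCC=O`, the stereogenic carbon C8 carries one hydrogen, the oxygen O9, the methyl carbon C3 and a three-carbon chain that ends in an aldehyde group. O9 joins C8 to C1, and C1 carries the methylthio group and a double bond to the sulfur S5. H3 is one of the three hydrogens on C3. The step drawn here, read from left to right, is a Chugaev elimination. The H3-S5 bond forms, and the H3-C3 and C8-O9 bonds break. H3, S5, C1, O9, C8 and C3 are the six atoms of the ring of reacting atoms at the saddle point. The C3-C8 bond rises to a double bond in `[CH2:3]=[CH:8]CCC=O`, a terminal alkene in which C8 bears one hydrogen and C3 bears two. In `CS[C:1](=[O:9])[SH:5]`, the O9-C1 bond rises to a double bond, the C1-S5 bond drops to a single bond, and S5 bears the former H3. Both barriers are electronic energies in the gas phase, counted from the reactant at its lowest located minimum, on geometries from B3LYP-D3(BJ)/def2-SVP. This step's barrier is 37.6 kcal/mol at B3LYP-D3(BJ)/def2-SVP and 35.9 kcal/mol at B3LYP-D3(BJ)/def2-TZVP: it moves by -1.7 kcal/mol. The median move among 224 steps of its class computed alike is -1.6 kcal/mol; eight of ten of those steps lie between -2.6 kcal/mol and -0.9 kcal/mol: this step lies inside that span. Take what B3LYP-D3(BJ)/def2-SVP gives for the barrier of a next step computed alike, add the class's median, and the result estimates the B3LYP-D3(BJ)/def2-TZVP barrier within an allowance of 1.0 kcal/mol: for eight of ten or more of the counted steps the allowance was enough. Left as it stands, this step's 37.6 kcal/mol at B3LYP-D3(BJ)/def2-SVP lies 1.7 kcal/mol from its barrier at B3LYP-D3(BJ)/def2-TZVP; the class's median added gives a sum of 36.0 kcal/mol, 0.1 kcal/mol away: within the allowance. This step does not belong to the 224 steps counted.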